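Let us start at the board with the two starting structures as drawn, `[H]/[O+:3]=[C-:8]\[CH2:2]C` for the first reaction and `O[C@H:11]1[CH:7]=[CH:10][C@@H:9]1O` for the second reaction.

We read the left-hand structure atom by atom. It is a chain of three carbons with an oxygen at one end. C8 is the carbon next to the oxygen; it is drawn with a negative formal charge, it has two neighbours, O3 and C2, and it bears no hydrogen. O3 is drawn with a positive formal charge, holds a double bond to C8 and bears one hydrogen. C2 is a methylene carbon: it carries H2, one further hydrogen, and a methyl group. The two formal charges sit on neighbouring atoms and cancel, and the molecule is neutral overall.

Now we draw where it ends, `C/[CH:2]=[CH:8]/[OH:3]`. H2 has left C2 and stands on C8. In terms of bonds, C2-H2 breaks and C8-H2 forms. Next to them, C8-C2 rises to a double bond and C8-O3 drops to a single bond. Both formal charges are gone. O3 is a plain hydroxyl oxygen with the hydrogen it had all along, and C8 has three neighbours where it had two. What we hold at the end, and did not hold at the start, is an enol: a carbon-carbon double bond with a hydroxyl group on one carbon and a methyl group on the other. The methyl group keeps its three hydrogens throughout. At the saddle point H2, C2 and C8 form a ring of three atoms. O3 stands outside that ring, and with it the bond C8-O3, which drops to a single bond.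

The right-hand structure is a ring of four carbons, and going round it we meet C11, C7, C10 and C9. C7 and C10 share the one double bond of the ring and bear one hydrogen each. C11 and C9 are the two saturated ring carbons; they are bonded to each other, and each bears one hydroxyl group and one hydrogen. Both are drawn as stereocentres. We see no formal charge anywhere in this molecule.

Its end point is `O/[CH:11]=[CH:7]/[CH:10]=[CH:9]/O`. C11-C9 breaks, and the ring is open. We go along the remaining chain bond by bond. C11-C7 rises to a double bond, C7-C10 drops to a single bond, and C9-C10 rises to a double bond. One bond breaks and none forms. Every hydrogen stays on the atom that held it at the start, the two on oxygen and the four on carbon alike. New at the end is an open chain of four carbons with two double bonds and one single bond between them, and with a hydroxyl group on each terminal carbon, C11 and C9. At the saddle point the reacting atoms C11, C7, C10 and C9 form a ring of four atoms.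

Now we set the two drawings side by side and look for what they share. Each starts from one neutral molecule built of carbon, hydrogen and oxygen. Each ends with hydroxyl groups on carbon-carbon double bonds, one such unit on the left of the board and two on the right. In each, a drawn double bond becomes single while a neighbouring single bond becomes double. And each starting structure has six bonds to hydrogen: on the left one from oxygen, two from the methylene carbon and three from the methyl group; on the right two from oxygen and four from the ring carbons.

They part in much else. The left-hand molecule is an open chain with two formal charges, the right-hand one a ring with none. On the left an atom changes its partner; on the right no atom takes a new partner, and two carbons let go of each other. The left has three carbons and one oxygen, the right four carbons and two oxygens.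

Sorting the two by what goes in, what comes out and which atoms move, in the first reaction a hydrogen is among the atoms whose bonds form or break, in the second reaction none is; both start from one molecule and end as one.

The level is ωB97M-V/def2-TZVP on geometries from B3LYP-D3(BJ)/def2-SVP in the gas phase throughout; each barrier is counted from the minimum at the reactant end of the path. A frequency calculation at B3LYP-D3(BJ)/def2-SVP gives the zero-point and thermal terms; the temperature is 298.15 K. The barrier of the first reaction, kind by kind, in kcal/mol: 22.2 (electronic energy), 19.8 (with zero-point energy), 19.6 (enthalpy), 20.3 (free energy, harmonic, 1 atm), 20.2 (free energy, low modes after Grimme, 1 M). From electronic energy to free energy, the second reaction's barrier in kcal/mol reads 21.5 (electronic energy), 20.5 (zero-point energy added), 20.3 (enthalpy), 20.8 (free energy, harmonic, 1 atm), 20.8 (free energy, low modes after Grimme, 1 M). From 1 atm to 1 M neither free-energy barrier moves: in each reaction one species becomes one saddle point. Apart from the standard state, the last step moves the first reaction's barrier by -0.1 and the second's by 0.0 kcal/mol: the low modes' treatment after Grimme.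

For the hydrogen shift and the ring opening side by side, with zero-point energy the first reaction's barrier changes by -2.4 and the second reaction's by -1.0 kcal/mol: the lower step, by 1.4 kcal/mol, is the first reaction's. Six bonds to hydrogen stand in each starting drawing, and the first reaction has six modes above 2,500 cm-1 in the reactant and five at the saddle point; the second has six and six; in both the first count equals the number of bonds to hydrogen atoms; C2-H2, the one bond to hydrogen that breaks in the first reaction, stands beside one such mode that is missing at its saddle point; the second reaction has no bond to hydrogen that breaks and keeps every such mode. We keep an eye on C2-H2, the breaking bond of the hydrogen shift: the modes above 2,500 cm-1 move the first reaction's barrier by -4.0 and the second's by +0.3 kcal/mol: the first reaction's part is the lower by 4.3 kcal/mol; all other modes together move the first's by +1.6 and the second's by -1.3 kcal/mol. One reaction moves a hydrogen, the other opens a ring of carbons, and in this pair, as in 79 of 100 of its kind, the lower zero-point step is that of the reaction with a hydrogen among the atoms whose bonds form or break. The modes above 2,500 cm-1 are the stretches of the bonds to hydrogen; in the first reaction the one such bond that breaks has no stretch of that kind at the saddle point: it has become the motion over the barrier, which carries no zero-point energy: so the first reaction's barrier with zero-point energy falls.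

Back at the left of the board with our enol-forming shift, among the 830 reactions from one molecule, where a hydrogen goes from carbon to carbon, the zero-point step has a median of -3.7 and its first and last tenth at -5.2 and -2.7 kcal/mol: the first reaction's, -2.4 kcal/mol, lies above the last. Over on the right, for the opening of the diol ring, -1.0 kcal/mol is the second reaction's zero-point step; the 2,894 reactions from one molecule with no hydrogen among the atoms whose bonds form or break, whose changing bonds close a ring of four, have a median of -1.9, with the first tenth at -3.3 and the last at -0.8 kcal/mol: it lies between the two tenths. Both reactions now stand complete on the board, and the two barriers lie within 1.0 kcal/mol of each other at both ends of the series, in electronic energy and in free energy (low modes after Grimme, 1 M).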